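`[CH2:7]=[CH:4][CH:6]=[CH2:8].Brc1ccc(C[CH:1]=[O:5])cc1`

Start with what stays the same in both reactions. One partner is the aldehyde `[O:5]=[CH:1]Cc1ccc(Br)cc1`, with carbon C1 and oxygen O5 in its carbonyl group, and a four-carbon diene chain, C7, C4, C6, C8, adds across that pair. Two bonds form, C7-C1 and C8-O5, and a six-membered ring closes. C1-O5 drops to a single bond, as do C7-C4 and C6-C8, while C4-C6 rises to a double bond.

What changes? One group. In the hydrogen member the diene is `[CH2:7]=[CH:4][CH:6]=[CH2:8]`, and C7 carries a hydrogen in the place that matters here. In the trifluoromethyl member the diene is `[CH2:8]=[CH:6]/[CH:4]=[CH:7]/C(F)(F)F`, and C7 carries the trifluoromethyl group. Here is that reaction, with its labels: `FC(F)(F)/[CH:7]=[CH:4]/[CH:6]=[CH2:8].Brc1ccc(C[CH:1]=[O:5])cc1>>FC(F)(F)[C@H:7]1[CH:4]=[CH:6][CH2:8][O:5][C@H:1]1Cc1ccc(Br)cc1`. The change sits directly on a reacting atom: C7 is one end of the new bond C7-C1.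

What does this group do to the barrier? And what does it do to the two new bonds, and to C7 itself? Take the energy question now, and fix the convention: unless the sentence names something else, read every energy as electronic energy at ωB97M-V/def2-TZVP on geometries from B3LYP-D3(BJ)/def2-SVP in the gas phase and every barrier as measured from the separated molecules. Going from the hydrogen member to the trifluoromethyl member lowers the barrier in electronic energy above the separated molecules at ωB97M-V/def2-TZVP//B3LYP-D3(BJ)/def2-SVP in the gas phase by 1.6 kcal/mol, from 23.8 kcal/mol to 22.2 kcal/mol.

Now look at each transition state, and judge for yourself what you make of the pair. In each member the calculation finds an endo transition state, with the reacting atoms in a ring of six. For what comes next, by bond order is meant the Wiberg bond order in the IAO basis, by charge the IAO charge, at B3LYP-D3(BJ)/def2-SVP. Where on the path does it stand? The transition state is central in both members.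

Begin with C7-C1, the bond on the carbon that carries the change, then go to C8-O5 at the other end of the diene. How far has each come, and what of the other reacting atoms? The two members are about the same in the share of its change in bond order that C7-C1 has made, the share of its change in bond order that C8-O5 has made, the charge on C8, the charge on C1 and the charge on O5, all at the transition state.

That leaves C7 itself. What charge does it carry? The charge on C7 at the transition state of the hydrogen member, -0.29 e, is more negative than that at the transition state of the trifluoromethyl member, -0.22 e.

Where does the step end? The trifluoromethyl member closes to `FC(F)(F)[C@H]1C=CCO[C@H]1Cc1ccc(Br)cc1`, the hydrogen member to `Brc1ccc(C[C@@H]2CC=CCO2)cc1`. In the calculation, the reaction energy in electronic energy between the separate, relaxed molecules of the two sides at ωB97M-V/def2-TZVP//B3LYP-D3(BJ)/def2-SVP in the gas phase for the trifluoromethyl member, -27.0 kcal/mol, is higher than that for the hydrogen member, -28.8 kcal/mol.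

How far does the effect on the barrier hang on the level? Set this beside the gap you saw: the barrier in electronic energy above the separated molecules at B3LYP-D3(BJ)/def2-SVP in the gas phase for the hydrogen member, 17.4 kcal/mol, is higher than that for the trifluoromethyl member, 14.8 kcal/mol.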